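In the diazo ketone `[N-:5]=[N+:4]=[CH:3][C:6](=O)[CH2:9]Cc1cccc(C(F)(F)F)c1`, the carbonyl carbon C6 bears the oxygen and no hydrogen, and it stands between two carbons, C3 on one side and the methylene carbon C9 on the other. C3 is bonded to three atoms: one hydrogen, C6 and N4. N4 and N5 form the diazo unit, in which N4 carries the formal positive charge and the terminal N5 carries the formal negative charge. C9 bears two hydrogens and opens a two-carbon chain, whose other methylene carbon is attached to a benzene ring, and that ring holds a trifluoromethyl group meta to the chain. The reaction as drawn is `O=[C:6]([CH:3]=[N+:4]=[N-:5])[CH2:9]Cc1cccc(C(F)(F)F)c1>>[N:5]#[N:4].O=[C:6]=[CH:3][CH2:9]Cc1cccc(C(F)(F)F)c1`. The step drawn here, read from left to right, is a Wolff rearrangement.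

One molecule enters and two leave. The C3-N4 bond breaks, which releases N4 and N5 as dinitrogen, `[N:5]#[N:4]`, where N4-N5 is a triple bond. The C9-C6 bond also breaks, and in the same step C9-C3 forms as a new bond. C6-C3 rises to a double bond. The second product, `O=[C:6]=[CH:3][CH2:9]Cc1cccc(C(F)(F)F)c1`, is a ketene: C6 now bears two double bonds, one to the oxygen and one to C3, while C3 bears its hydrogen and the alkyl chain that begins at C9. Both products are drawn with no formal charges.

Electronic energies in the gas phase, barriers from the reactant at its lowest located minimum; both levels on geometries from B3LYP-D3(BJ)/def2-SVP. This step's barrier reads 47.2 kcal/mol at B3LYP-D3(BJ)/def2-SVP and 41.4 kcal/mol at B3LYP-D3(BJ)/def2-TZVP, a move by -5.8 kcal/mol. For that change the class's median is -5.7 kcal/mol over 107 steps computed alike; eight of ten lie between -6.2 kcal/mol and -4.9 kcal/mol; this step lies inside that span. The barrier at B3LYP-D3(BJ)/def2-TZVP of a next step computed alike is estimated by its barrier at B3LYP-D3(BJ)/def2-SVP with the class's median added, give or take 0.8 kcal/mol: eight of ten or more of the counted steps lay inside. Taken as it is, this step's barrier at B3LYP-D3(BJ)/def2-SVP misses the one at B3LYP-D3(BJ)/def2-TZVP by 5.8 kcal/mol; once the median is added the distance is 0.1 kcal/mol (the sum: 41.5 kcal/mol): within the allowance. This step is not among the 107 steps counted.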